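`[CH:9]#[N+:2][CH2-:3].CC/[CH:4]=[CH:5]/[N+](=O)[O-]`

Each reacting atom here can be placed by what stands on it. In one partner, a chain of three heavy atoms, C9 is a terminal carbon bearing one hydrogen and triply bonded to N2. N2 carries a formal positive charge and is bonded in turn to C3, a methylene end with a formal negative charge. The two formal charges cancel, so this partner is neutral overall, and hydrogen is the sole substituent on either end of the chain. The other partner is an alkene. C4 carries an ethyl group and one hydrogen, C5 carries a nitro group and one hydrogen, and the ethyl and nitro groups are drawn trans across the C4-C5 double bond. The nitro group has formal charges of its own, plus on its nitrogen and minus on one oxygen, and it appears unchanged on the product side. The step as drawn is `[CH:9]#[N+:2][CH2-:3].CC/[CH:4]=[CH:5]/[N+](=O)[O-]>>CC[C@H:4]1[CH:9]=[N:2][CH2:3][C@@H:5]1[N+](=O)[O-]`.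

Both ends of the chain attach to the alkene: C9 bonds to C4, the carbon with the ethyl group, and C3 bonds to C5, the carbon with the nitro group. Two bonds therefore form, C9-C4 and C3-C5, and C4-C5 drops to a single bond. The atoms C4, C9, N2, C3 and C5 make up a five-membered ring in the product, with N2 as its one nitrogen. In that ring C9 keeps its hydrogen and is doubly bonded to N2, which bears no formal charge. C3 is a neutral methylene group lying between N2 and C5. The ethyl and nitro groups stand on neighbouring ring carbons, and C4 and C5 are both stereocentres as drawn.

Each number in a solvent rests on single points at the gas-phase geometries, in electronic energy at B3LYP-D3(BJ)/def2-SVP, and is set against the gas phase; the barrier is counted from the complex of the two partners; up to 0.5 kcal/mol counts as about the same. The calculation gives this step a barrier of 4.4 kcal/mol in the gas phase. In acetonitrile the conductor-like model lowers the barrier by 2.7 kcal/mol and SMD lowers it by 2.0 kcal/mol. In toluene the conductor-like model lowers the barrier by 1.4 kcal/mol and SMD lowers it by 0.9 kcal/mol. Acetonitrile leaves the barrier 1.3 kcal/mol below where toluene leaves it, both in the conductor-like model. Charges are IAO charges. The labelled atoms are C9, N2 and C3 of the three-atom chain and C4 and C5 of the alkene; at them C9-C4 and C3-C5 form and C4-C5 drops to a single bond. The labelled atoms bear 0.14 e less charge, whatever its sign, at the transition state than at the reactant end of the path. In every 100 steps computed alike whose labelled atoms bear over 0.10 e less charge, signs aside, at the transition state, acetonitrile in the conductor-like model lowers the barrier in 31, raises it in 33 and leaves it about the same in 36: this step belongs to the 31 with the lower barrier; in SMD acetonitrile lowers this step's barrier.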